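Let us put on the board only what the forecaster could see: the drawn structures, the bonds that change, and the questions asked. It saw no energy, no distance and no charge from any calculation. The whole step is `N[CH:9](O)[NH:5][CH:8](O)O>>N/[C:9](O)=[NH+:5]\[C-:8](O)O.[H][H]`.

We read the reactant `N[CH:9](O)[NH:5][CH:8](O)O` from left to right. C9 carries an amino group, a hydroxyl group and H9. C8 carries two hydroxyl groups and H8. N5 sits between the two carbons and keeps its own hydrogen throughout. C9-H9 breaks, C8-H8 breaks, and H8-H9 forms, so the two hydrogens leave as `[H][H]`. The reacting atoms H8, C8, N5, C9 and H9 close a ring of five at the saddle point. What stays behind is `N/[C:9](O)=[NH+:5]\[C-:8](O)O`, drawn with a double bond from C9 to N5, a formal positive charge on N5 and a formal negative charge on C8. No bond is drawn between the two carbons.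

Now the forecast. The forecaster reasoned that a product with separated formal charges would be costly without a medium around it. It reasoned that the step should therefore run strongly uphill, and that the transition state should lie late and look like the product. The forecaster mistakenly thought the amino and hydroxyl groups on C9 would help the growing positive charge only weakly, when in fact they are π donors that strongly stabilise such a charge. It thought the two hydroxyl groups on C8 would do little for a carbanion. The forecaster pictured the nitrogen lone pair pushing toward C9 while the electrons of the bond to H8 would stay on C8, and it judged that such an arrangement should be unfavourable for a synchronous process. The barrier was expected to be very high, as for direct loss of dihydrogen from a saturated framework, and it was expected to be pushed up further by the charged endpoint. For the geometry the forecaster expected both bonds from carbon to hydrogen to be well stretched, and it expected the new bond between the hydrogens to be already short.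

So what does the saddle point look like? We start from a C9-H9 distance of 1.11 Å at the reactant end of the path and a C8-H8 distance of 1.11 Å. The calculation then gives H8-H9 at 0.90 Å and C8-H8 at 1.67 Å and C9-H9 at 2.13 Å at the transition state. The free dihydrogen at the far side has an H8-H9 distance of 0.77 Å at the product end of the path.

Before we speak of how far the bonds have gone, a word on bookkeeping: the bond orders are of Wiberg's kind, in the IAO basis and the charges are IAO charges, at B3LYP-D3(BJ)/def2-SVP. By that count, C9-H9 has covered 84% of the way to its product bond order at the transition state, and H8-H9 has covered 71% of the way to its product bond order. For the remaining pair, at the transition state, C8-H8 and H8-H9 are about equally far along. Over the whole set, the three forming and breaking bonds have made 76% of their change in bond order on average at the transition state, and along the path the bonds change in one stage. The bond between C9 and N5 shows a bond order of 1.32 for C9-N5 at the transition state.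

Where does the charge go? For the hydrogen leaving C9 the calculation gives a charge of 0.08 e on H9 at the reactant end of the path and then a charge of -0.18 e on H9 at the transition state. Its partner H8 carries a charge of 0.03 e on H8. On the carbons we find a charge of 0.39 e on C9 and a charge of 0.21 e on C8.

Now the energies, and the convention for them: the level is ωB97M-V/def2-TZVP//B3LYP-D3(BJ)/def2-SVP in the gas phase and the energies are given in electronic energy, unless something else is named; a barrier is counted from the minimum at the reactant end of the path. The calculation gives a reaction energy of 74.2 kcal/mol in electronic energy between the minima at the two ends of the path at ωB97M-V/def2-TZVP//B3LYP-D3(BJ)/def2-SVP in the gas phase. For the climb it gives an 83.4 kcal/mol barrier in electronic energy above the minimum at the reactant end of the path at ωB97M-V/def2-TZVP//B3LYP-D3(BJ)/def2-SVP in the gas phase.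

That leaves the verdicts, item by item. On the position of the saddle point: the blind forecast that the transition state would be late holds: this is a late transition state. On the new bond between the hydrogens: the blind forecast of 0.95 Å for H8-H9 at the transition state came out 0.05 Å too long, which counts as a hit. On the bond from C9 to its hydrogen: the forecast of 1.55 Å for C9-H9 came out 0.58 Å too short. On the height of the climb: the blind forecast of 95.0 kcal/mol for the barrier in electronic energy above the minimum at the reactant end of the path at ωB97M-V/def2-TZVP//B3LYP-D3(BJ)/def2-SVP in the gas phase came out 11.6 kcal/mol too high.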